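`C[Se@:3](=[O:6])[CH2:1][CH2:9]c1c(F)c(F)c(F)c(F)c1F`

Let us start at the board with what is drawn. Selenium, Se3, carries a methyl group, the oxygen O6 and the carbon C1. C1 is a methylene carbon. Next to it sits C9, a second methylene carbon, which holds H9 and a benzene ring with five fluorine atoms on it. We write the step out: `C[Se@:3](=[O:6])[CH2:1][CH2:9]c1c(F)c(F)c(F)c(F)c1F>>C[Se:3][OH:6].Fc1c(F)c(F)c([CH:9]=[CH2:1])c(F)c1F`.

As drawn, from left to right, this step is a selenoxide syn elimination.

Now we read the two sides against each other. On the right stand two molecules. One has selenium with its methyl group and O6, and O6 now bears the former H9. The other is the fluorinated ring with a vinyl group on it, made of C9 and C1. The methyl group and the fluorine atoms carry no label, and they look the same on both sides. So the new bond H9-O6 forms, H9-C9 breaks and C1-Se3 breaks, while C9-C1 rises to a double bond and Se3-O6 drops to a single bond. In the calculation the reacting atoms form a ring of five atoms at the transition state, and the labels H9, O6, Se3, C1 and C9 name its members.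

Before we ask anything about heights, we fix the convention: unless something else is named, an energy here is an electronic energy at B3LYP-D3(BJ)/def2-SVP in the gas phase and a barrier is counted from the minimum at the reactant end of the path. Likewise, bond orders are Wiberg bond orders in the IAO basis.

Where does the transition state lie?

The transition state is reached at 23% of the stretch of the path in which the bonds change. The atoms to look at now are H9, O6, C9, C1 and Se3: the point at 23% of the stretch of the path in which the bonds change has an electronic energy at B3LYP-D3(BJ)/def2-SVP in the gas phase of 13.1 kcal/mol above the minimum at the reactant end of the path, with 1.25 Å for H9-O6 (bond order 0.44), 1.37 Å for H9-C9 (0.44), 2.33 Å for C1-Se3 (0.57).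

How high is the climb from the reactant end?

The calculation gives a barrier of 13.1 kcal/mol in electronic energy above the minimum at the reactant end of the path at B3LYP-D3(BJ)/def2-SVP in the gas phase. Beside it stands a barrier of 19.4 kcal/mol in electronic energy above the minimum at the reactant end of the path at ωB97M-V/def2-TZVP//B3LYP-D3(BJ)/def2-SVP in the gas phase.

Do H9-C9 and H9-O6 change together or one after the other?

Along the path H9-C9 and H9-O6 change together.

How far have the bonds come at the transition state?

The three forming and breaking bonds have made 43% of their change in bond order at the transition state, on average: by that measure (under 40% early, over 60% late) it is central; where it lies on the way, in per cent of the stretch, is another measure.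

Then we turn to C1-Se3 once more, and to H9-O6: the point at 74% of the stretch of the path in which the bonds change has an electronic energy at B3LYP-D3(BJ)/def2-SVP in the gas phase of 2.5 kcal/mol below the minimum at the reactant end of the path, with 0.98 Å for H9-O6 (bond order 0.82), 2.00 Å for H9-C9 (0.05), 2.84 Å for C1-Se3 (0.12).

The point at 74% of that stretch is not the path's end: its energy stands 6.5 kcal/mol above the minimum at the product end of the path. The step as drawn carries a -9.0 kcal/mol reaction energy in electronic energy between the minima at the two ends of the path at B3LYP-D3(BJ)/def2-SVP in the gas phase.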